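What can be read off before any number? The molecule `[CH2:1]=[N+:4](C)[N-:9]C(=O)c1ccccc1` has a methylene end at C1, a methyl group on N4 and a benzoyl group on N9. It meets a terminal alkyne, `[CH:8]#[C:7]C` in the methyl member and `[CH:8]#[C:7]OC` in the methoxy member. C8 bears a hydrogen and C7 bears the group that varies. That group is the one change, methyl in one member and methoxy in the other, and C7 is itself an atom where a new bond forms. Drawn out, the methyl member runs `C[N+:4](=[CH2:1])[N-:9]C(=O)c1ccccc1.C[C:7]#[CH:8]>>C[N:4]1[CH2:1][CH:8]=[C:7](C)[N:9]1C(=O)c1ccccc1`, and the methoxy member runs `C[N+:4](=[CH2:1])[N-:9]C(=O)c1ccccc1.CO[C:7]#[CH:8]>>CO[C:7]1=[CH:8][CH2:1][N:4](C)[N:9]1C(=O)c1ccccc1`. Two bonds form, C1-C8 and N9-C7. The product `CC1=CCN(C)N1C(=O)c1ccccc1` holds a five-membered ring.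

What should the change do to the barrier? The forecaster reasoned that the benzoyl group on N9 would drain electron density from the other partner. It thought that the alkyne's highest filled orbital would then matter most. The forecaster argued that a more electron-rich alkyne should react more easily. The oxygen lone pair of the methoxy group was thought to push electron density onto C8 and lift that filled orbital. A methyl group should donate only weakly. The forecaster expected no compensating penalty for the methoxy group at the forming N9-C7 bond. The forecaster expected the methoxy member to have the lower barrier and guessed a size for the gap.

The setting, unless another is named: electronic energy, ωB97M-V/def2-TZVP//B3LYP-D3(BJ)/def2-SVP, the gas phase, with a barrier measured from the separated molecules. The blind forecast that the methoxy member would have the lower barrier holds: the barrier in electronic energy above the separated molecules at ωB97M-V/def2-TZVP//B3LYP-D3(BJ)/def2-SVP in the gas phase for the methyl member, 13.7 kcal/mol, is higher than that for the methoxy member, 8.5 kcal/mol. On the size of the gap, the blind forecast of 4.0 kcal/mol for the gap by which the methoxy member would lie below the other, both barriers taken in electronic energy above the separated molecules at ωB97M-V/def2-TZVP//B3LYP-D3(BJ)/def2-SVP in the gas phase, came out 1.2 kcal/mol too small, which counts as a hit. How far apart do the two barriers stand? The barrier in electronic energy above the separated molecules at ωB97M-V/def2-TZVP//B3LYP-D3(BJ)/def2-SVP in the gas phase of the methoxy member lies 5.2 kcal/mol below that of the methyl member.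

What has to be known about each transition state? By bond order is meant the Wiberg bond order in the IAO basis, by charge the IAO charge, at B3LYP-D3(BJ)/def2-SVP. The bond on the changed atom is N9-C7, and the other forming bond is C1-C8. How do the two stand against each other? C1-C8 is further along than N9-C7 at the transition state of the methyl member, and at the transition state of the methoxy member, N9-C7 is less advanced than C1-C8. How evenly do they change? The synchronicity at the transition state of the methyl member, 0.67, is larger than that at the transition state of the methoxy member, 0.54. And how far have they come? The mean share of their change in bond order that the two forming bonds have made at the transition state of the methyl member, 26%, and that at the transition state of the methoxy member, 23%, are about the same. The transition state is early in both members.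

What charges stand at the two ends of the new N9-C7 bond? The charge on C7 at the transition state of the methoxy member, 0.22 e, is more positive than that at the transition state of the methyl member, 0.03 e, and the charge on N9 at the transition state of the methoxy member, -0.39 e, is more negative than that at the transition state of the methyl member, -0.35 e. Where does the step end? The reaction energy in electronic energy between the separate, relaxed molecules of the two sides at ωB97M-V/def2-TZVP//B3LYP-D3(BJ)/def2-SVP in the gas phase for the methoxy member, -66.4 kcal/mol, is lower than that for the methyl member, -58.8 kcal/mol. And the terminal carbon of the alkyne? The charge on C8 at the transition state of the methyl member, -0.27 e, is more positive than that at the transition state of the methoxy member, -0.33 e. Does the charge on C8 at the transition state go along with the barrier?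

In this pair the lower barrier in electronic energy above the separated molecules at ωB97M-V/def2-TZVP//B3LYP-D3(BJ)/def2-SVP in the gas phase goes with the more negative charge on C8 at the transition state.

Last comes the barrier at the level of the geometry. The barrier in electronic energy above the separated molecules at B3LYP-D3(BJ)/def2-SVP in the gas phase for the methyl member, 8.3 kcal/mol, is higher than that for the methoxy member, 3.4 kcal/mol.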